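I look at the drawing. Here is the step: `CCC1=C(O)c2c(oc(-c3c[cH:5][c:3](OC(C)=O)c4ccccc34)cc2=O)C(CC)(CC)C1=O.[CH3:7]>>CCC1=C(O)c2c(oc(C3=C[C@H:5]([CH3:7])[C:3](OC(C)=O)c4ccccc43)cc2=O)C(CC)(CC)C1=O`. C3 carries the acetoxy group. C5 is bonded to C3 and carries one hydrogen. The methyl radical brings C7. I commit to the bond changes. C5-C7 is the new bond. Nothing breaks as drawn. C5-C3 turns into a single bond. In the product, C5 carries hydrogen and methyl, and the unpaired electron sits on C3.

The drawing shows an attack of a small carbon radical on a carbon of a six-membered aromatic ring.

What should this cost? The forecaster reasoned that the substituted ring would give up some of its ring stabilisation. It expected the other benzene ring to stay intact. The forecaster thought the radical on C3 would be benzylic and delocalised into that ring. It reasoned that addition here should be easier than addition to benzene. The forecaster judged the methyl radical weakly nucleophilic. It expected the electron-poor pyranone substituent to help a little. The forecaster expected an exothermic step with an early transition state. It reasoned that the forming bond should be long there.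

Now I turn to the transition state. The optimised structure shows C5-C7 at 2.21 Å at the saddle point, beside C5-C7 at 1.54 Å at the product end.

The blind forecast of 2.30 Å for C5-C7 in the transition state came out 0.09 Å too long.

Next comes the ring bond. For C5-C3 I read a C5-C3 distance of 1.36 Å in the path's first minimum, a C5-C3 distance of 1.38 Å at the saddle and a C5-C3 distance of 1.49 Å at the product end.

Now the energies: the scale is gas-phase electronic energy, from the isolated molecules.

Both geometries and energies were taken from OrbMol v2, a neural network potential.

The climb comes to a 7.3 kcal/mol barrier. The path started from a single initial conformer.

The blind forecast of 6.0 kcal/mol for the barrier lay 1.3 kcal/mol too low.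

Last, I compare the two sides. The step closes with a reaction energy of -20.4 kcal/mol between the isolated, relaxed molecules of both sides. The potential was trained to match ωB97M-V/def2-TZVPD. A shift fitted to DFT on related steps raised the energy of the separated reactants by four tenths of a kcal/mol.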